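`Fc1ccccc1[C:4]#[N+:2][S-:9].Cl[C:1]#[CH:5]>>Fc1ccccc1-[c:4]1[n:2][s:9][c:1](Cl)[cH:5]1`

`Fc1ccccc1[C:4]#[N+:2][S-:9].COC[C:1]#[CH:5]>>COC[c:1]1[s:9][n:2][c:4](-c2ccccc2F)[cH:5]1`

Read from left to right, both reactions drawn here are of one class: each is a 1,3-dipolar cycloaddition of a nitrile sulfide to an alkyne.

The single change between the two structures sits on the alkyne: the chloro member has a chlorine on C1, and the methoxymethyl member has a methoxymethyl group there, meaning a methylene carbon bonded to C1, then an oxygen, then a methyl. Worth keeping straight for later: C1 gains a bond in the reaction, which puts the changed group directly on a reacting atom. The other alkyne carbon, C5, carries a hydrogen in both members.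

The second partner is the same molecule in both: a benzene ring with a fluorine on one carbon and, on the neighbouring ring carbon, the chain C4, N2, S9. As drawn, C4 and N2 share a triple bond, N2 has a formal plus charge and S9 a formal minus charge.

For both members, two bonds form: C4-C5 and S9-C1. No bond is drawn as breaking. N2 and S9 stay joined, and the triple bonds C4-N2 and C5-C1 of the reactants end up as ring bonds of the product.

Each product is an isothiazole, a five-membered ring with sulfur and nitrogen as neighbours and no formal charges. Going round it: S9, N2, C4, C5, C1. C4 bears the fluorophenyl group, C5 its hydrogen, and C1, bonded to S9, the chlorine in the chloro member's product and the methoxymethyl group in the methoxymethyl member's product.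

All barriers here are electronic energies from one level, B3LYP-D3(BJ)/def2-SVP; which barrier is the lower is said only for gaps over 1.0 kcal/mol; no structure is optimised anew in the solvent model: the geometries are the gas-phase ones; both members' barriers are counted from the separated molecules.

For the chloro member the barrier in the gas phase is 8.5 kcal/mol, for the methoxymethyl member it is 5.5 kcal/mol; between the two lies a gap of 3.0 kcal/mol, the methoxymethyl member being the lower.

In a conductor-like polarizable continuum model of toluene one finds a barrier of 9.7 kcal/mol for the chloro member and of 6.7 kcal/mol for the methoxymethyl member: the two lie 3.0 kcal/mol apart, and the methoxymethyl member has the lower barrier.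

The change from the gas phase to the conductor-like model of toluene moves the chloro member's barrier by +1.2 kcal/mol and the methoxymethyl member's by +1.2 kcal/mol: taken as the methoxymethyl member's barrier less the chloro member's, the gap is -3.0 kcal/mol before the change and after, no move to the tenth.

Over 312 counted pairs, made of 247 reactions of this class, the median size of a barrier's move is 1.2 kcal/mol, that of a gap's move 0.1 kcal/mol; 0.3 kcal/mol or less holds for eight of ten gaps; counted over the 99 pairs whose gap is called in the gas phase: the same order in the conductor-like model of toluene in 91, the other order in none, too close to call in 8; the count holds this pair too.

If a further pair of this class is in question, the gap in the gas phase carries over to the conductor-like model of toluene as it is, within 0.3 kcal/mol in eight cases of ten; a single barrier is another matter: its median move, 1.2 kcal/mol, is at least twice the gap's, 0.1 kcal/mol; these numbers are on the change of medium alone, not on how true the continuum model is.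

For this pair the gap's move is 0.0 kcal/mol: within the 0.3 kcal/mol of eight in ten; the pair's order holds: the methoxymethyl member has the lower barrier in the gas phase and in the conductor-like model of toluene.

How often such an estimate holds was counted on some computed cases of the class; for further cases it may hold less often.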